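The bonds to be made and broken can be read straight off the drawn reaction: `C[C:8](C)=[S+:7][O-:1].COC(OC)[C:3]#[C:2]C>>COC(OC)[C:3]1=[C:2](C)[O:1][S:7][C:8]1(C)C`. The step drawn here, read from left to right, is a 1,3-dipolar cycloaddition of a sulfine (a thiocarbonyl oxide) to an alkyne. The left side holds two molecules. The sulfine, `C[C:8](C)=[S+:7][O-:1]`, is a chain of three atoms, C8, S7 and O1: C8 is doubly bonded to S7, S7 bears a formal positive charge, and O1 bears a formal negative charge. C8 carries two methyl groups. The alkyne, `C[C:2]#[C:3]C(OC)OC`, has different groups at its two ends: C2 carries a methyl group, while C3 carries a carbon with two methoxy groups on it. The right side holds one neutral molecule, `COC(OC)[C:3]1=[C:2](C)[O:1][S:7][C:8]1(C)C`. Two bonds are new in it. C8-C3 forms, joining the carbon end of the sulfine to the alkyne carbon with the methoxy-bearing group. O1-C2 forms, joining the oxygen end of the sulfine to the alkyne carbon with the methyl group. The result is a five-membered ring of O1, S7, C8, C3 and C2. The drawing shows no bond lost outright. C8-S7 drops to a single bond. C3-C2 drops to a double bond, the one double bond of the ring. The formal charges on S7 and O1 are gone from the product, and C8 is now a saturated ring carbon. Both reaction energies are taken between the separate, relaxed molecules of the two sides, the reactant side's energy being taken off the product side's; throughout this class two molecules become one; energies, geometries and harmonic frequencies alike come from B3LYP-D3(BJ)/def2-SVP, gas phase; each species counts as an ideal gas at 1 atm, 298.15 K. This step's reaction energy is -61.3 kcal/mol in electronic energy and -41.7 kcal/mol in free energy: a correction of +19.6 kcal/mol. The entropy term alone comes to +16.6 kcal/mol: the product is one molecule where two moved and turned freely, and that motion is now vibration; the remaining +3.0 kcal/mol of the correction comes from zero-point energy and thermal enthalpy. Whatever the class, over 22,021 computed steps in which two molecules become one, the largest with 28 non-hydrogen atoms, the median of the corrections is +18.1 kcal/mol and four in five fall between +16.1 kcal/mol and +19.7 kcal/mol; for a similar step of a class not counted here: add 18.1 kcal/mol to its electronic reaction energy; margin 2.0 kcal/mol. That margin comes from the classes counted, most of them cycloadditions, and does not hold for every class: many steps that join two molecules add only about 15 kcal/mol. In this class by itself 679 steps are counted: a median correction of +17.8 kcal/mol, with four in five from +16.3 kcal/mol to +19.2 kcal/mol; this step's own correction lies over that range. The reaction energy in free energy of a further step of this class is estimated by its electronic reaction energy plus 17.8 kcal/mol, the margin being 1.5 kcal/mol, that range's farthest reach from its median; the margins told here describe the correction's spread, not the reaction energy's accuracy. This step by the coarser rule: -43.2 kcal/mol, against -41.7 kcal/mol from the calculation, a gap of 1.5 kcal/mol, inside that rule's margin of 2.0 kcal/mol. By the class's rule the estimate is -61.3 kcal/mol plus 17.8 kcal/mol, or -43.5 kcal/mol: a gap of 1.8 kcal/mol to the computed -41.7 kcal/mol, outside that rule's margin of 1.5 kcal/mol; the nearer estimate is the coarser one. The def2-SVP basis is too small for the bonds of oxidised sulfur. This step's electronic reaction energy is better taken from ωB97M-V/def2-TZVP, which on the same geometries gives -49.9 kcal/mol.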